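I start with what is drawn. The diene is `Br[c:3]1o[cH:1][cH:5][cH:4]1`, a five-membered ring with one oxygen. C3 carries the bromine and sits next to the oxygen. C1 sits on the other side of the oxygen and carries a hydrogen. C4 and C5 are the two ring carbons between them. The partner is `N#C/[CH:9]=[CH:2]\C#N`. Its alkene carbons are C9 and C2. Each bears one cyano group, and the two cyano groups are cis.

Now the bonds. C3-C9 forms. C1-C2 forms. C3-C4 drops to a single bond, C5-C1 drops to a single bond, and C9-C2 drops to a single bond. C4-C5 rises to a double bond. At the transition state the reacting atoms form a ring of six atoms. The product is a bicycle with the oxygen as bridge and the bromine at a bridgehead.

Where is the fork? Both paths change the same six bonds. They differ only by name and by the configuration of the product. The endo path ends at `N#C[C@@H]1[C@@H]2C=C[C@@](Br)(O2)[C@@H]1C#N`. The exo path ends at `N#C[C@H]1[C@@H](C#N)[C@]2(Br)C=C[C@H]1O2`. I keep both open.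

What would one expect from the structures alone? The forecaster reasoned that the two cyano groups in the endo arrangement would draw some attraction from contact with the diene carbons. It thought that two such groups should add to that attraction. In the exo arrangement the forecaster pictured some repulsion between the cyano group on C9 and the bromine on C3. The forecaster expected that the endo path would have the lower barrier. It reasoned that endo and exo channels of such a diene should lie close. The gap was therefore expected to be real but small.

Now I need energies, and a convention for them: energies are given in electronic energy at ωB97M-V/def2-TZVP//B3LYP-D3(BJ)/def2-SVP in the gas phase, unless something else is named, and a barrier is counted from the separated molecules. The blind forecast that the endo path would have the lower barrier holds: the barrier in electronic energy above the separated molecules at ωB97M-V/def2-TZVP//B3LYP-D3(BJ)/def2-SVP in the gas phase on the exo path, 18.0 kcal/mol, is higher than that on the endo path, 14.8 kcal/mol. The size of the gap comes next. The blind forecast of 1.5 kcal/mol for the gap by which the endo path would lie below the other, both barriers taken in electronic energy above the separated molecules at ωB97M-V/def2-TZVP//B3LYP-D3(BJ)/def2-SVP in the gas phase, came out 1.7 kcal/mol too small, which counts as a hit.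

I commit to the verdict of the computed barriers. The barrier in electronic energy above the separated molecules at ωB97M-V/def2-TZVP//B3LYP-D3(BJ)/def2-SVP in the gas phase of the endo path lies 3.2 kcal/mol below that of the exo path. Between these two, the endo path is favoured over the exo path, of the paths computed.

Next question: what sets the two transition states apart? Before I speak of bonds in progress, a word on the measures: the bond orders are of Wiberg's kind, in the IAO basis and the charges are IAO charges, at B3LYP-D3(BJ)/def2-SVP. I ask where on the path the saddle points sit. The transition state is central in both paths. I ask how the two new bonds share the work on the endo side. C1-C2 and C3-C9 are about equally far along at the endo transition state. Then I set the two saddle points side by side. The two paths are about the same in the mean share of their change in bond order that the two forming bonds have made, the charge on C3, the charge on C1, the charge on C9, the charge on C2 and the synchronicity, all at the transition state.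

The product side is the next thing to check. In the calculation, the reaction energy in electronic energy between the separate, relaxed molecules of the two sides at ωB97M-V/def2-TZVP//B3LYP-D3(BJ)/def2-SVP in the gas phase on the endo path, -16.4 kcal/mol, is lower than that on the exo path, -13.1 kcal/mol.

One check remains: the barriers at the level of the geometries themselves. There, the barrier in electronic energy above the separated molecules at B3LYP-D3(BJ)/def2-SVP in the gas phase on the endo path, 12.9 kcal/mol, is lower than that on the exo path, 16.0 kcal/mol.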